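What sits on the reacting atoms? The reactant is `C[B:9](C)[C@H:3]1[CH:5]=[CH:2][CH:1]=[C:7]1C1CC1`, a five-membered ring with two carbon-carbon double bonds. The dimethylboryl group stands on C3, which also carries a hydrogen. C3 has two ring neighbours. C5 bears a hydrogen, and C7 bears the cyclopropyl group.

Which bonds can change? Boron can move to either neighbour of C3. The shift onto the substituted carbon is `C[B:9](C)[C@H:3]1[CH:5]=[CH:2][CH:1]=[C:7]1C1CC1>>C[B:9](C)[C@@:7]1(C2CC2)[CH:3]=[CH:5][CH:2]=[CH:1]1`. Here B9-C3 breaks and B9-C7 forms, leaving boron and the cyclopropyl group on the same ring carbon. C3-C5 and C1-C2 rise to double bonds, while C7-C1 and C2-C5 drop to single bonds. The shift away from the group is `C[B:9](C)[C@H:3]1[CH:5]=[CH:2][CH:1]=[C:7]1C1CC1>>C[B:9](C)[C@@H:5]1[CH:3]=[C:7](C2CC2)[CH:1]=[CH:2]1`. Here B9-C3 breaks and B9-C5 forms, leaving boron and a hydrogen on C5. C3-C7 and C1-C2 rise to double bonds, while C5-C2 and C1-C7 drop to single bonds.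

What would one expect from the structures alone? The forecaster reasoned that the comparison would come down to the receiving carbon. The forecaster pictured a tight transition state with boron bridging the two carbons. The forecaster expected that boron and its two methyl groups would press into the cyclopropyl group on C7. The forecaster argued that this contact should outweigh any small electronic help from the cyclopropyl group toward boron. The forecaster thought that C5 would offer no such contact. The forecaster judged that the shift away from the group would have the lower barrier. It guessed a size as well for the gap between the two barriers.

Unless something else is named, an energy here is an electronic energy at ωB97M-V/def2-TZVP on geometries from B3LYP-D3(BJ)/def2-SVP in the gas phase, and a barrier is counted from the reactant at its lowest located minimum. On the order of the two barriers, the blind forecast that the shift away from the group path would have the lower barrier holds: the barrier in electronic energy above the reactant at its lowest located minimum at ωB97M-V/def2-TZVP//B3LYP-D3(BJ)/def2-SVP in the gas phase on the shift away from the group path, 3.0 kcal/mol, is lower than that on the shift onto the substituted carbon path, 8.4 kcal/mol. The blind forecast of 3.0 kcal/mol for the gap by which the shift away from the group path would lie below the other, both barriers taken in electronic energy above the reactant at its lowest located minimum at ωB97M-V/def2-TZVP//B3LYP-D3(BJ)/def2-SVP in the gas phase, came out 2.4 kcal/mol too small.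

How do the two paths stand side by side? Set against each other, the barrier in electronic energy above the reactant at its lowest located minimum at ωB97M-V/def2-TZVP//B3LYP-D3(BJ)/def2-SVP in the gas phase of the shift onto the substituted carbon path lies 5.4 kcal/mol above that of the shift away from the group path. The shift away from the group path is favoured over the shift onto the substituted carbon path, of the paths computed.

How far has the new bond to boron come at each saddle point? By bond order is meant the Wiberg bond order in the IAO basis, at B3LYP-D3(BJ)/def2-SVP. In the calculation, B9-C5 has made 61% of its change in bond order at the transition state of the shift away from the group path, and B9-C7 has made 63% of its change in bond order at the transition state of the shift onto the substituted carbon path.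

Where do the two transition states stand along their paths? The transition state is central in both paths. For the bonds that form and break, taken as a pair, the two paths are about the same in the mean share of their change in bond order that the two forming and breaking bonds have made, the share of its change in bond order that B9-C3 has made and the synchronicity, all at the transition state.

What separates the two products from the reactant? Turning to the two sides of each reaction, the reaction energy in electronic energy between the separate, relaxed molecules of the two sides at ωB97M-V/def2-TZVP//B3LYP-D3(BJ)/def2-SVP in the gas phase on the shift away from the group path, 0.7 kcal/mol, is lower than that on the shift onto the substituted carbon path, 5.2 kcal/mol.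

And what does the method behind the geometries give for the barriers? Recounted with that method, the barrier in electronic energy above the reactant at its lowest located minimum at B3LYP-D3(BJ)/def2-SVP in the gas phase on the shift onto the substituted carbon path, 9.7 kcal/mol, is higher than that on the shift away from the group path, 3.6 kcal/mol.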